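Notes to self on a forecast and its check. The forecaster saw only the two reactants, `C[CH:6]=[C:1]=O` and `C[C:3](=O)[O:8]O`, the product `C[C:3](=O)[C:1](=O)[CH:6](C)[O:8]O`, and the list of bonds that change. It saw no geometry and no energy of the calculation.

Reading the drawn structures myself: C3-C1 forms, O8-C6 forms, and C3-O8 breaks. The acetyl group ends up on C1, and the hydroperoxy group ends up on C6. C6-C1 is drawn double in the reactant and single in the product. The reacting atoms C3, O8, C6 and C1 make a ring of four atoms at the transition state.

Now the forecaster's reasoning on the barrier. The forecaster judged the polarity of the two partners to be mismatched. It reasoned that the ketene carbon it took for electrophilic would have to bond to an electrophilic acyl carbon, while the carbon it took for nucleophilic would have to accept an oxygen bearing lone pairs. The forecaster concluded that nothing would stabilise charge building up at the transition state. It also reasoned that a strong sigma bond next to a carbonyl group would have to be largely broken in a four-centre arrangement, so it expected a high barrier. Two things should soften this, in the forecaster's view. The forecaster thought the weak peroxide linkage would make the hydroperoxy group a somewhat better leaving group than an alkoxy group. The forecaster thought the cumulated double bond would be rich in energy.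

On geometry, the forecaster expected the acyl-oxygen bond to be substantially stretched. The forecaster pictured the acetyl unit as something acylium-like or acyl-radical-like being handed over, with the new carbon-carbon bond expected to be partly made. The forecaster judged both lengths to lie roughly in the middle between their reactant and product values, and it guessed from this and the high barrier that the transition state would be central.

The saddle point and the energies are the RGD1 data set's: electronic energies at B3LYP-D3/TZVP in the gas phase, each side as the set optimised it, each molecule on its own. The set assigned the saddle point to this reaction with a trained classifier and reports no path followed from it at a DFT level. Bond orders (Wiberg, IAO basis) and IAO charges are ours, at B3LYP-D3(BJ)/def2-SVP on the set's geometries.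

Geometry comes before energies. The optimised saddle point has C3-C1 at 1.77 Å at the transition state. For this forming bond, the forecast of 1.90 Å for C3-C1 is 0.13 Å longer than the calculated value and counts as a hit. The breaking bond comes next, and the same structure shows C3-O8 at 1.73 Å. The forecast of 1.95 Å for C3-O8 is 0.22 Å longer than the calculated value. The remaining ring contact is O8-C6 at 2.21 Å, with an O8-C6 bond order of 0.21.

How far has each bond come? In bond-order terms, C3-C1 has made 63% of its change in bond order, and C3-O8 has made 50% of its change in bond order. For the carbon-oxygen bond being made, O8-C6 has made 23% of its change in bond order. Averaged, the three forming and breaking bonds have made 45% of their change in bond order on average. On the look of the saddle point: the blind forecast that the transition state would be central holds: the transition state is central.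

Energies close these notes. The two sides differ by a reaction energy that comes to -4.9 kcal/mol. The way back has a reverse barrier of 68.7 kcal/mol above the product. In the forward direction the calculation finds a barrier above the separate reactants that comes to 63.8 kcal/mol. As to that height, the blind forecast of 65.0 kcal/mol for the barrier lies 1.2 kcal/mol over the calculated value and counts as a hit. A second calculation, at the more reliable ωB97M-V/def2-TZVP//B3LYP-D3(BJ)/def2-SVP and with each molecule at its lowest located minimum, gives this step a forward barrier of 70.8 kcal/mol.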